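Student: Which bonds have to be made and broken in `N#C[CH2:1][N+:9]#[C-:4]>>N#C[CH2:1][C:4]#[N:9]`?

Tutor: C1-C4 has to form and C1-N9 has to break. As drawn, from left to right, this step is a rearrangement of an isocyanide to a nitrile. On the left stands `[C-:4]#[N+:9][CH2:1]C#N`. Its C1 is a methylene carbon that carries a cyano group on one side and, on the other, an isocyano group attached through its nitrogen, N9. In that isocyano group, N9 bears a formal positive charge and the terminal carbon, C4, a formal negative charge, with a triple bond between these two atoms. On the right stands `N#C[CH2:1][C:4]#[N:9]`. Here the methylene carbon C1 carries two cyano groups, one of them attached through C4, with N9 as its terminal atom. The product molecule has no formal charges.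

All energies are electronic energies in the gas phase; a reaction energy is the difference between the reactant and the product, each at its lowest located minimum; both levels are run on one set of geometries, from B3LYP-D3(BJ)/def2-SVP. From B3LYP-D3(BJ)/def2-SVP to B3LYP-D3(BJ)/def2-TZVP this step's reaction energy goes from -21.5 kcal/mol to -22.6 kcal/mol: the reaction energy shifts by -1.1 kcal/mol. In this class, with 192 steps counted, the median shift is -1.6 kcal/mol, with eight of ten between -1.7 kcal/mol and -1.3 kcal/mol; this step, one of those counted, lies over that span. As to a further step of the class, the reaction energy at B3LYP-D3(BJ)/def2-TZVP is estimated as the one at B3LYP-D3(BJ)/def2-SVP less 1.6 kcal/mol, with a margin of 0.3 kcal/mol, that span's farthest reach from its median; the margin is on the shift between the two levels alone, not on how accurate either level is. Applied to this step, the rule turns -21.5 kcal/mol into -23.1 kcal/mol (less 1.6 kcal/mol); the value computed at B3LYP-D3(BJ)/def2-TZVP is -22.6 kcal/mol; 0.5 kcal/mol apart, outside the margin.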